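The forecaster could see the structures and the bonds that change, and it could see no number of the calculation. The step as drawn: `C[C:5]1=[CH:6][C:1](=O)[C@H:7]1C1CCCC1>>C/[C:5]([CH:6]=[C:1]=O)=[CH:7]/C1CCCC1`.

The step drawn here, read from left to right, is an electrocyclic ring opening of a cyclobutenone to a vinylketene.

The reactant carries a four-membered ring with a carbonyl group in it. C1 is the carbonyl carbon, C5 bears the methyl group, C6 bears a hydrogen, and C7 bears a hydrogen and the cyclopentyl group. C5 and C6 share the ring double bond. Reading across to the product, C1-C7 breaks, C1-C6 rises to a double bond, C5-C7 rises to a double bond, and C6-C5 drops to a single bond. The four-membered ring is gone in the product, with the oxygen now on a ketene unit at the end of the chain and the cyclopentyl group still on C7.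

The forecaster reasoned that opening the small ring and the growing conjugation with the ketene would lower the cost of stretching C1-C7. The methyl group on C5 should help slightly as a weak donor. The secondary alkyl group on C7 should add a small donor effect of its own. The forecaster expected a barrier a little below that of an unsubstituted cyclobutenone. The forecaster reasoned that the gain from opening the ring would be offset by trading a ketone for a ketene. The forecaster concluded that the transition state would be central. The forecaster pictured C1-C7 stretched well beyond a normal single bond at that point, with C1 and C7 still in clear bonding contact.

Over to the calculation. On the route itself, the path has a single stage. Its saddle point carries a single imaginary frequency of 540i cm-1.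

For the energies, what follows is enthalpy at ωB97M-V/def2-TZVP on geometries from B3LYP-D3(BJ)/def2-SVP in the gas phase wherever nothing else is named, with each barrier counted from the reactant at its lowest located minimum. The two ends of the step are separated by a 1.3 kcal/mol reaction energy in enthalpy between the separate, relaxed molecules of the two sides at ωB97M-V/def2-TZVP//B3LYP-D3(BJ)/def2-SVP in the gas phase. How high does the path go? The barrier in enthalpy above the reactant at its lowest located minimum in the gas phase, always with the saddle point and the minima on both sides as optimised at B3LYP-D3(BJ)/def2-SVP, comes to 28.0 kcal/mol at B3LYP-D3(BJ)/def2-SVP, 26.0 kcal/mol at B3LYP-D3(BJ)/def2-TZVP, 31.6 kcal/mol at M06-2X/6-31G(d), 32.1 kcal/mol at ωB97X-D/6-311+G(d,p) and 30.6 kcal/mol at ωB97M-V/def2-TZVP. The blind forecast of 27.0 kcal/mol for the barrier in enthalpy above the reactant at its lowest located minimum at ωB97M-V/def2-TZVP//B3LYP-D3(BJ)/def2-SVP in the gas phase came out 3.6 kcal/mol too low.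

One more check on that climb is a surrounding continuum. Going from the gas phase to the SMD (solvation model based on density) continuum model of acetonitrile at B3LYP-D3(BJ)/def2-SVP, in electronic energy, raises the barrier, counted from the reactant at its lowest located minimum, by 1.6 kcal/mol. Next to it, going from the gas phase to the SMD (solvation model based on density) continuum model of toluene at B3LYP-D3(BJ)/def2-SVP, in electronic energy, moves the barrier, counted from the reactant at its lowest located minimum, by 0.9 kcal/mol, which counts as about the same.

Now the geometry, starting with the bond that breaks. The calculation has C1-C7 at 1.57 Å at the reactant end of the path and C1-C7 at 2.14 Å at the transition state. For the distance itself, the forecast of 2.08 Å for C1-C7 came out 0.06 Å too short, which counts as a hit.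

On the electronic side, bond orders are Wiberg bond orders in the IAO basis and charges are IAO charges, at B3LYP-D3(BJ)/def2-SVP. The optimised structures have a charge of 0.37 e on C1 at the reactant end of the path and a charge of 0.39 e on C1 at the transition state. At the other end of the breaking bond the pair is a charge of -0.16 e on C7 at the reactant end of the path and a charge of -0.22 e on C7 at the transition state.

The saddle point shows a C1-C7 bond order of 0.40 and a C1-C6 bond order of 1.37. Beside these stand a C5-C7 bond order of 1.32 and a C6-C5 bond order of 1.36. C1-C7 has made 59% of its change in bond order. The blind forecast that the transition state would be central holds: this is a central transition state.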